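`Clc1ccc[c:3]([N:4]=[N+:6]=[N-:5])[n:8]1>>Clc1ccc[c:3]2[n:4][n:6][n:5][n:8]12`

`c1cc(-c2ccoc2)[n:8][c:3]([N:4]=[N+:6]=[N-:5])c1>>c1cc(-c2ccoc2)[n:8]2[n:5][n:6][n:4][c:3]2c1`

The two reactions shown share their class: either one, taken from left to right as drawn, is an azide-tetrazole ring closure.

Same in both members: a six-membered ring with one ring nitrogen, N8, and the ring carbon C3 bonded to it. On the left-hand side of each reaction, C3 carries an open azide chain: N4 is bonded to C3, N6 stands in the middle with a formal plus charge, and N5 is the free end with a formal minus charge. On the right-hand side the chain is part of a tetrazole ring, five atoms in all (C3, N4, N6, N5, N8), fused to the six-membered ring at C3-N8, and no formal charges are left. New on the right: N8-N5 forms, which leaves N8 with three ring bonds. C3-N4 gains double-bond character. No connection between two atoms of the left-hand side is gone. The one group that differs: a chlorine atom in the chloro member, a 3-furyl group in the 3-furyl member. On both sides of each reaction it sits on the other ring neighbour of N8, the one that is not C3. So it stands next to N8, on a carbon whose bonds to its neighbours are drawn the same on both sides.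

At neither level is a structure relaxed again: reactants and products stand as optimised at B3LYP-D3(BJ)/def2-SVP; neither the kind of energy nor the medium changes: each number is an electronic reaction energy in the gas phase; both reaction energies are defined alike: the difference between the reactant and the product, each at its lowest located minimum, with the left-hand side subtracted; two reaction energies within 1.0 kcal/mol of each other are too close to call; otherwise the more negative one is named as the lower.

The chloro member's reaction energy at B3LYP/def2-SVP amounts to 7.9 kcal/mol, the 3-furyl member's to 1.4 kcal/mol: a difference of 6.5 kcal/mol, and the 3-furyl member lies lower.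

At B3LYP-D3(BJ)/def2-SVP, 6.8 kcal/mol is computed as the reaction energy of the chloro member, 0.0 kcal/mol as that of the 3-furyl member: the 3-furyl member is lower in reaction energy by 6.8 kcal/mol.

The difference, the 3-furyl member's reaction energy less the chloro member's, is what a formal exchange would cost or give: the 3-furyl member's reaction forwards together with the chloro member's backwards.

As the level changes, the chloro member's reaction energy shifts by -1.1 kcal/mol, the 3-furyl member's by -1.4 kcal/mol; that takes the difference from -6.5 kcal/mol to -6.8 kcal/mol: a change of 0.3 kcal/mol.

In this class, where 447 pairs of 391 reactions are counted, this change of level shifts a reaction energy by 0.7 kcal/mol and the difference within a pair by 0.1 kcal/mol, median sizes; in eight pairs out of ten the difference changes by at most 0.1 kcal/mol; 166 pairs can be ranked at B3LYP/def2-SVP, and at B3LYP-D3(BJ)/def2-SVP the ranking is unchanged in 159, reversed in none and lost, as too close, in 7; this pair is one of the pairs counted for the class.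

If a pair is a new one of this class, the difference at B3LYP-D3(BJ)/def2-SVP can be put equal to the one at B3LYP/def2-SVP, a rule that is off by 0.1 kcal/mol or less eight times out of ten; the ranking is kept in 159 of 166 ranked pairs; for a single reaction energy the median shift is 0.7 kcal/mol: at least twice a difference's 0.1 kcal/mol; the accuracy of either level is not what these counts test.

Carried over unchanged, this pair's difference would be off by 0.3 kcal/mol, outside the 0.1 kcal/mol allowed; and the 3-furyl member keeps the lower reaction energy from B3LYP/def2-SVP to B3LYP-D3(BJ)/def2-SVP.

How often such an estimate holds was counted on some computed cases of the class; for further cases it may hold less often.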